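`N[C:1](N)=[NH+:5][CH-:4]N.C[CH2:8]C`

The bonds that change in this case lie in a ring of five atoms at the transition state: C1, N5, C4, C8 and H8. Three of these atoms belong to the first partner, `N[C:1](N)=[NH+:5][CH-:4]N`, in which C1 carries two amino groups and is drawn with a double bond to the positively charged N5, while the neighbouring C4 carries the formal negative charge and one amino group. The other two atoms come from propane, `C[CH2:8]C`, whose middle carbon is C8 and whose hydrogen H8 is the one that moves. The product is `C[CH:8](C)[CH:4](N)[NH:5][CH:1](N)N`.

Read from the drawn structures, the changes are these. C4-C8 forms and joins the isopropyl carbon to the former carbanion centre. C1-H8 forms and places the hydrogen on the carbon between the two amino groups. C8-H8 breaks. C1-N5 drops to a single bond, and the formal charges on N5 and C4 are gone in the product. In the whole reaction, `N[C:1](N)=[NH+:5][CH-:4]N.C[CH2:8]C>>C[CH:8](C)[CH:4](N)[NH:5][CH:1](N)N`, two molecules become one open chain, and the five-membered arrangement exists only while the atoms exchange partners.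

Three questions are left open by the drawing. Where along the path does the transition state lie? Does the hydrogen leave C8 as it arrives at C1, and does the carbon-carbon bond close with that transfer or apart from it? How high is the barrier?

Some conventions are needed for what comes next: bond orders are Wiberg bond orders in the IAO basis and charges are IAO charges. For the energies, energies are given in electronic energy at B3LYP-D3(BJ)/def2-SVP in the gas phase, unless something else is named, and a barrier is counted from the complex of the two partners.

The place to look to begin with is the hydrogen between its two carbons, with the distance from C4 to C8 beside it. In the calculation, the transition state comes at 24% of the stretch of the path in which the bonds change. At that place, 24% into the stretch of the path in which the bonds change, the electronic energy at B3LYP-D3(BJ)/def2-SVP in the gas phase stands at 29.0 kcal/mol above the complex of the two partners; C4-C8 is 2.81 Å long (bond order 0.21), C1-H8 is 1.34 Å long (0.50), C8-H8 is 1.48 Å long (0.43). For the two bonds to H8, along the path C1-H8 and C8-H8 change together.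

What remains to be followed is the carbon-carbon contact, and with it the question of what has become of H8 once the summit is passed. Further toward the product, 75% into the stretch of the path in which the bonds change, the electronic energy at B3LYP-D3(BJ)/def2-SVP in the gas phase stands at 5.4 kcal/mol above the complex of the two partners; C4-C8 is 2.25 Å long (bond order 0.65), C1-H8 is 1.09 Å long (0.89), C8-H8 is 2.06 Å long (0.03). On the sequence of the two new bonds, the computed path is explicit: along the path C4-C8 lags behind C1-H8. As to its form, the path has a single stage.

The last question is the height of the summit. The path's own level yields a 29.0 kcal/mol barrier in electronic energy above the complex of the two partners at B3LYP-D3(BJ)/def2-SVP in the gas phase. A single-point evaluation on the same geometries returns a 30.5 kcal/mol barrier in electronic energy above the complex of the two partners at ωB97M-V/def2-TZVP//B3LYP-D3(BJ)/def2-SVP in the gas phase.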